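`C[C:7]1(C)[CH:1]=[C:8](c2cc(F)cc(F)c2)[CH:5]=[CH:4][S:2]1>>C[C:7](C)=[CH:1]/[C:8](c1cc(F)cc(F)c1)=[CH:5]\[CH:4]=[S:2]`

`CO[C:8]1=[CH:1][C:7](C)(C)[S:2][CH:4]=[CH:5]1>>CO/[C:8]([CH:1]=[C:7](C)C)=[CH:5]/[CH:4]=[S:2]`

The pair shown is made of two reactions of a single class: each time, from left to right as drawn, a six-electron ring opening of a 2H-thiopyran, in which the bond from sulfur to the saturated ring carbon breaks, to an open-chain thiocarbonyl compound with a cis middle double bond.

One change separates the two structures: the group on C8. In the 3,5-difluorophenyl member a carbon of the 3,5-difluorophenyl ring is attached to C8; in the methoxy member the oxygen of the methoxy group is attached to C8. On the left-hand side of each reaction stands a closed ring, joined through S2-C7, C7-C1, C1-C8, C8-C5, C5-C4 and S2-C4. C7 is its saturated carbon and carries two methyl groups, and the ring's double bonds are C1-C8 and C5-C4. On the right-hand side of each stands an open chain, with S2 at one end and C7 with its two methyl groups at the other.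

In both members the S2-C7 bond is gone on the right-hand side. S2-C4 rises to a double bond, which is the thiocarbonyl bond of the chain. C7-C1 and C8-C5 each rise to a double bond as well, while C1-C8 and C5-C4 each drop to a single bond.

The changed group sits directly on C8, an atom whose bonds change on both sides of it: the left-hand side has the double bond to C1 and the single bond to C5, and the right-hand side has the single bond to C1 and the double bond to C5. Relative to the broken bond, C1 stands between C8 and C7, and C5 and C4 stand between C8 and S2.

A difference of 1.0 kcal/mol or less is too close to call; above that, the lower reaction energy is the more negative or less positive one; gas phase and electronic energy are common to the four reaction energies; a reaction energy is, for both members, the difference between the reactant and the product, each at its lowest located minimum, left-hand side subtracted from right-hand side; the structures of reactants and products were optimised once, at B3LYP-D3(BJ)/def2-SVP, and both levels use them.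

At B3LYP-D3(BJ)/def2-SVP, 13.2 kcal/mol is computed as the reaction energy of the 3,5-difluorophenyl member, 10.0 kcal/mol as that of the methoxy member; the difference comes to 3.2 kcal/mol, and the lower value belongs to the methoxy member.

For the reaction energy at B3LYP-D3(BJ)/def2-TZVP the calculation returns 12.2 kcal/mol for the 3,5-difluorophenyl member and 8.7 kcal/mol for the methoxy member: a difference of 3.5 kcal/mol, and the methoxy member lies lower.

Subtracting the 3,5-difluorophenyl member's reaction energy from the methoxy member's gives the energy of a formal exchange: the methoxy member's reaction forwards, the 3,5-difluorophenyl member's backwards.

The shifts from B3LYP-D3(BJ)/def2-SVP to B3LYP-D3(BJ)/def2-TZVP are -1.0 kcal/mol (the 3,5-difluorophenyl member) and -1.3 kcal/mol (the methoxy member); the difference was -3.2 kcal/mol and becomes -3.5 kcal/mol: a change of 0.3 kcal/mol.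

For this class the count runs over 263 pairs, which draw on 242 reactions: the median shift of a reaction energy is 0.6 kcal/mol in size, the median change of a difference 0.4 kcal/mol; eight in ten differences change by 0.7 kcal/mol or less; of 222 pairs with a lower member at B3LYP-D3(BJ)/def2-SVP, that member is still the lower at B3LYP-D3(BJ)/def2-TZVP in 216, the other one in none, and the call is too close in 6; the pairs counted for the class include this pair.

If a further pair from the class is to be judged, no correction is applied: the difference at B3LYP-D3(BJ)/def2-SVP is taken over at B3LYP-D3(BJ)/def2-TZVP, and eight times out of ten that misses by 0.7 kcal/mol or less; the ranking is kept in 216 of 222 ranked pairs; for a single reaction energy the median shift is 0.6 kcal/mol: above a difference's 0.4 kcal/mol, yet under twice that; the accuracy of either level is not what these counts test.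

Held against that rule, this pair's difference changes by 0.3 kcal/mol, within the rule's 0.7 kcal/mol; at B3LYP-D3(BJ)/def2-SVP as at B3LYP-D3(BJ)/def2-TZVP, the lower reaction energy belongs to the methoxy member.

How often such an estimate holds was counted on some computed cases of the class; for further cases it may hold less often.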